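Groups at the reacting atoms, read straight off the drawing: `O=c1o[cH:6][cH:8][cH:5][cH:1]1.C[C:2](c1ccc(F)cc1)=[CH2:7]>>C[C@@:2]1(c2ccc(F)cc2)[C@H:6]2OC(=O)[C@H:1]([CH:5]=[CH:8]2)[CH2:7]1`. The step drawn here, read from left to right, is a Diels-Alder reaction of a 2-pyrone with an alkene.

Take the ring partner. It is a six-membered ring of five carbons and one oxygen, and the unlabelled carbonyl carbon sits in that ring between the ring oxygen and C1. C1 is therefore the ring carbon next to the carbonyl group, and C6 is the ring carbon bonded to the ring oxygen. C1, C5, C8 and C6 each bear one hydrogen and make a chain of four carbons. Written with localised bonds, that chain has double bonds at C1-C5 and C8-C6 and a single bond at C5-C8.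

Now the alkene. C2 carries a methyl group and a para-fluorophenyl group. C7 is a methylene end with two hydrogens and no other group. C7-C2 is the double bond.

Two bonds form between the molecules. C1-C7 forms from the ring carbon next to the carbonyl group to the methylene end. C6-C2 forms from the ring carbon bonded to the ring oxygen to the alkene carbon with the methyl and para-fluorophenyl groups. C7-C2 drops to a single bond. C1-C5 and C8-C6 each drop to a single bond, and C5-C8 rises to a double bond.

The product holds a new six-membered carbon ring, and the ester group spans that ring as a two-atom bridge. C1 and C6 are the bridgeheads, each with one hydrogen, C7 is a ring methylene, and C2 is a quaternary carbon bearing the methyl and para-fluorophenyl groups. The product is drawn with defined stereochemistry at C1, C2 and C6.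

B3LYP-D3(BJ)/def2-SVP, gas phase, for energies, geometries and harmonic frequencies alike; in this class two molecules meet at the saddle point, and both barriers count from the separated molecules. Vibrations keep half a quantum each even at absolute zero: the zero-point energy; its change on the way to the saddle point goes into the barrier. In electronic energy 16.4 kcal/mol, with zero-point energy 17.9 kcal/mol: this reaction's correction comes to +1.5 kcal/mol. 34 reactions counted for the class: a median correction of +1.5 kcal/mol, four in five between +1.3 kcal/mol and +1.7 kcal/mol. For a further reaction of the class: its electronic barrier plus 1.5 kcal/mol, margin 0.2 kcal/mol: enough in at least four of five counted reactions. 16.4 kcal/mol plus 1.5 kcal/mol makes 17.9 kcal/mol; computed: 17.9 kcal/mol; the gap, 0.0 kcal/mol, lies inside the margin.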